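Read the bonds off by their atom labels: `C/[CH:7]=[N+:1](/C)[O-:6].c1coc(C[C:3]#[CH:2])n1>>C[C@H:7]1[N:1](C)[O:6][CH:2]=[C:3]1Cc1ncco1`. As drawn, from left to right, this step is a 1,3-dipolar cycloaddition of a nitrone to an alkyne. C7-C3 and O6-C2 are the two bonds to make, and no bond between two atoms has to break. The nitrone is the left-hand molecule: C7 carries a methyl group and one hydrogen and is double-bonded to N1, while N1 carries a second methyl group and O6, with a formal plus charge on N1 and a formal minus charge on O6. The other molecule is a terminal alkyne: C2 carries one hydrogen, and C3 carries a methylene group that leads to an oxazole ring, attached at the ring carbon between its oxygen and nitrogen. The product side has one neutral molecule, a dihydroisoxazole, whose five-membered ring runs N1, O6, C2, C3, C7. C7-N1 drops to a single bond, and C3-C2, a triple bond on the left, is a double bond on the right. O6 is joined to the alkyne end that bears the hydrogen, and C7 to the end that bears the methylene group. C7, with its methyl group and hydrogen, is a stereocentre, drawn as a single configuration. One set of geometries, optimised at B3LYP-D3(BJ)/def2-SVP, serves both levels; electronic energies in the gas phase are used throughout; each reaction energy is taken between the separate, relaxed molecules of the two sides. The reaction energy of this step is -46.3 kcal/mol at M06-2X/def2-TZVP, -49.0 kcal/mol at ωB97M-V/def2-TZVP; that is a shift of -2.7 kcal/mol. In this class, with 416 steps counted, the shift has its median at -2.8 kcal/mol; -3.7 kcal/mol to -1.9 kcal/mol holds eight of ten; this step, one of those counted, lies inside that span. As to a further step of the class, its reaction energy at M06-2X/def2-TZVP less 2.8 kcal/mol stands for the one at ωB97M-V/def2-TZVP, allowing 0.9 kcal/mol (how far the span above reaches from its median); that margin is on the change of level alone. Worked on this step, -46.3 kcal/mol less 2.8 kcal/mol makes -49.1 kcal/mol, against -49.0 kcal/mol at ωB97M-V/def2-TZVP; the difference, 0.1 kcal/mol, is inside the margin.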